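Student: How high is the barrier for a hemiaminal to give off dihydrogen by itself, and what does the transition state look like?

Tutor: Start where somebody starts who has only the drawings. The forecaster pictured a one-step elimination within a ring of four atoms. The reactant is `CNCO`, with labels `CN[CH2:7][OH:1]`. C7 carries H7 and the hydroxyl oxygen O1, and O1 carries H1. The products are `CN[CH:7]=[O:1]` and `[H][H]`. On the way, C7-H7 breaks, O1-H1 breaks, and H1-H7 forms, while C7-O1 rises to a double bond. C7, H7, H1 and O1 are the reacting atoms, and at the transition state they form a ring of four atoms.

Now the reasoning toward an energy. The forecaster reasoned that an elimination of this kind should be costly, since the two hydrogens would have to approach each other while both parent bonds stretch. It reasoned that the ring would force poor orbital overlap. The forecaster thought that the lone pair of the nitrogen next to C7 would ease a hydride-like departure of H7, and that this should bring the barrier down from that of a plain alcohol. Even so, the forecaster expected a climb that heat alone would not manage.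

On geometry, the forecaster expected C7-H7 to be stretched past its equilibrium value at the transition state. It expected the new H1-H7 bond to be largely formed there, and that its length would lie close to that of free dihydrogen. As to position along the path, the forecaster guessed a central transition state.

Then the calculation, beginning with the geometry. C7-H7 starts from a C7-H7 distance of 1.12 Å at the reactant end of the path, and the optimised saddle point has a C7-H7 distance of 1.97 Å at the transition state. For this breaking bond, the forecast of 1.55 Å for C7-H7 was 0.42 Å too short. The two hydrogens come next: the saddle point shows an H1-H7 distance of 1.28 Å, and the path ends with an H1-H7 distance of 0.76 Å at the product end of the path. The blind forecast of 0.98 Å for H1-H7 at the transition state was 0.30 Å too short. The hydroxyl bond begins with an O1-H1 distance of 0.96 Å at the reactant end of the path and stands at an O1-H1 distance of 1.11 Å at the transition state.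

The energy needs a convention: unless something else is named, an energy here is an electronic energy at B3LYP-D3(BJ)/def2-SVP in the gas phase, and a barrier is counted from the minimum at the reactant end of the path. The climb from the hemiaminal is a barrier in electronic energy above the minimum at the reactant end of the path at B3LYP-D3(BJ)/def2-SVP in the gas phase that comes to 64.4 kcal/mol. On that height, the blind forecast of 80.0 kcal/mol for the barrier in electronic energy above the minimum at the reactant end of the path at B3LYP-D3(BJ)/def2-SVP in the gas phase was 15.6 kcal/mol too high.

What remains is how far each bond has come at the top. A word on the measures used: the bond orders are of Wiberg's kind, in the IAO basis and the charges are IAO charges. In these terms, C7-H7 has covered 74% of the way to its product bond order at the transition state, and O1-H1 has covered 43% of the way to its product bond order. For the new bond, H1-H7 has covered 29% of the way to its product bond order. Over the set, on average the three forming and breaking bonds stand at 49% of their change in bond order. Regarding the place of the saddle point on the path, the blind forecast that the transition state would be central holds: this is a central transition state.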